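`COC(=O)[c:8]1c(=O)o[cH:6][cH:2][cH:3]1.C[C:1]([N+](=O)[O-])=[CH2:4]`

A methyl ester group stands on C8, and a nitro group and a methyl group stand on C1, in the reaction `COC(=O)[c:8]1c(=O)o[cH:6][cH:2][cH:3]1.C[C:1]([N+](=O)[O-])=[CH2:4]>>COC(=O)[C@@:8]12C(=O)O[C@@H:6]([CH:2]=[CH:3]1)[CH2:4][C@@:1]2(C)[N+](=O)[O-]`. The step drawn here, read from left to right, is a Diels-Alder reaction of a 2-pyrone with an alkene.

The pyrone is a six-membered ring of five carbons and one oxygen, and its lactone carbonyl carbon lies between the ring oxygen and C8. C8 therefore carries two carbonyl groups, the ester as a substituent and the lactone carbonyl as its ring neighbour. The diene runs through the ring from C8 by way of C3 and C2 to C6, and is drawn with double bonds at C8-C3 and C2-C6 and a single bond at C3-C2. C3 and C2 each carry one hydrogen; C6 carries one hydrogen and is bonded to the ring oxygen. In the alkene, the double bond C1-C4 joins C1, which has no hydrogen, to C4, a methylene end.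

Two bonds form in the step, C8-C1 and C6-C4. C1-C4, C8-C3 and C2-C6 each drop to a single bond, and C3-C2 rises to a double bond. The product is bicyclic, with a new six-membered carbocycle of C8, C3, C2, C6, C4 and C1. C8 and C6 are its bridgeheads, linked by three two-atom bridges: C3-C2, C1-C4 and the lactone unit. C8 and C1 are now quaternary carbons, and C6 bears oxygen, hydrogen, C2 and C4. The product is drawn as one stereoisomer, with defined configuration at C8, C6 and C1.

One level throughout, B3LYP-D3(BJ)/def2-SVP, geometries and harmonic frequencies included; 298.15 K, ideal gases at 1 atm each; in this class two molecules meet at the saddle point; each barrier is taken from the separated molecules. To reach a free energy of activation the electronic barrier is corrected for zero-point energy, for thermal enthalpy and, through minus the temperature times its change, for entropy. A correction of +16.3 kcal/mol leads from this step's barrier of 9.3 kcal/mol in electronic energy to 25.6 kcal/mol in free energy. By itself the entropy term is +15.6 kcal/mol: two molecules that moved freely are one unit at the saddle point, and that motion is now vibration. The class is counted over 180 steps: their median correction is +15.5 kcal/mol, and four in five of them fall between +14.8 kcal/mol and +16.3 kcal/mol; the step told here lies at the upper end of that range. Adding 15.5 kcal/mol to the electronic barrier of each of these steps gave the one in free energy to within 0.8 kcal/mol in at least four cases in five: the margin to keep. Here: 9.3 kcal/mol plus 15.5 kcal/mol makes 24.8 kcal/mol, against 25.6 kcal/mol computed: 0.8 kcal/mol apart, inside the margin. This step's electronic barrier is better taken from ωB97M-V/def2-TZVP, which on the same geometries gives 16.3 kcal/mol.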